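Which bonds have to be made and broken in `COC(=O)[c:4]1nc[cH:7][n:2][n:6]1.C[C:3]#[CH:5]>>COC(=O)[c:4]1nc[cH:7][cH:5][c:3]1C.[N:2]#[N:6]`?

Taken by their labels, C4-C3 and C7-C5 form, and C4-N6 and N2-C7 break. As drawn, from left to right, this step is a Diels-Alder reaction of a triazine or pyridazine with an alkyne in which dinitrogen leaves in the same kinetic step. From the saddle point the path followed at this level leads down to the aromatic ring and dinitrogen and passes the bicyclic adduct's geometry without stopping at a minimum.

Start with the two molecules. One is a triazine, a six-membered ring of three nitrogens and three carbons. N2 and N6 stand next to each other in it, C7 is bonded to N2, and C4 is bonded to N6. C4 carries a methyl ester group, and C7 carries a hydrogen. The other molecule is propyne: C3 carries the methyl group, C5 carries a hydrogen, and a triple bond joins them. As drawn, the methyl-bearing C3 ends up bonded to the ester-bearing C4, and the hydrogen-bearing C5 to C7. In the product, C4, C3, C5 and C7 belong to a pyridine, a six-membered ring with one nitrogen, in which the ester group and the methyl group stand on neighbouring carbons. C3-C5 is a ring bond there. N2 and N6 leave as dinitrogen, and N6-N2 is its triple bond.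

Every barrier is taken from the separated molecules; nothing was optimised in a solvent model: the gas-phase geometries are kept, and the energy in such a model is computed on them as they are; all barriers rest on electronic energies from B3LYP-D3(BJ)/def2-SVP. This step's barrier stands at 18.0 kcal/mol in a conductor-like polarizable continuum model of acetonitrile and at 19.1 kcal/mol in the SMD (solvation model based on density) continuum model of acetonitrile: the change of model shifts the barrier by +1.1 kcal/mol. Looking at all 208 counted steps of this class, the shift of the barrier has +0.9 kcal/mol as its median and +0.4 kcal/mol to +1.4 kcal/mol as the span of eight in ten; this step is one of the counted; it lies within that span. Should a further step of the class come up, the barrier in the conductor-like model of acetonitrile plus 0.9 kcal/mol serves as the estimate of the one in the SMD model of acetonitrile; the margin that goes with the estimate is 0.5 kcal/mol (so far does the span reach from its median); the margin is as wide as the shift scatters in the class and says nothing of a model's accuracy; at 0.5 kcal/mol the margin is over half of the median's 0.9 kcal/mol: the rule says which way the barrier shifts rather than how far. Taking this step as the case, 18.0 kcal/mol plus 0.9 kcal/mol is 18.9 kcal/mol, and the calculation in the SMD model of acetonitrile has 19.1 kcal/mol, a distance of 0.2 kcal/mol, inside the margin; with nothing added the gap would be 1.1 kcal/mol.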